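In `CN1[CH2:9][CH:4]=[C:1](c2ccoc2)[CH2:7]1` the five-membered ring holds one nitrogen, which carries a methyl group and is bonded to the two methylene carbons C9 and C7. C9 bears H9 and a second hydrogen; C7 bears H7 and a second hydrogen. Next to C7 stands C1, which carries a furan ring, joined through a ring carbon one atom removed from the furan oxygen, and which is doubly bonded to C4. C4 bears one hydrogen and is bonded to C9. The step as drawn is `CN1[CH2:9][CH:4]=[C:1](c2ccoc2)[CH2:7]1>>Cn1[cH:9][cH:4][c:1](-c2ccoc2)[cH:7]1.[H][H]`. As drawn, from left to right, this step is a loss of dihydrogen from a five-membered ring (a 1,4-elimination across the ring). Around the ring, C9 and C7 are linked through the nitrogen on one side and through C4 and C1 on the other. The two hydrogens that leave come one from each of these methylene carbons, H9 from C9 and H7 from C7. H9-C9 breaks, C7-H7 breaks, and H9-H7 forms, which gives the second product, dihydrogen, `[H][H]`. The methyl group, the furan ring and the two ring bonds to the nitrogen are the same on both sides of the arrow as drawn. In the product `Cn1[cH:9][cH:4][c:1](-c2ccoc2)[cH:7]1`, a pyrrole, C9-C4 rises to a double bond, C1-C7 rises to a double bond, and C4-C1 drops to a single bond; C9, C4 and C7 each bear one hydrogen, and C1 bears the furan ring. Geometries from B3LYP-D3(BJ)/def2-SVP; on them electronic energies in the gas phase, barriers from the reactant at its lowest located minimum. This step's barrier reads 48.6 kcal/mol at B3LYP/def2-SVP and 47.1 kcal/mol at B3LYP-D3(BJ)/def2-SVP, a move by -1.5 kcal/mol. Among the 149 steps of its class computed alike the median move is -1.5 kcal/mol; between -2.1 kcal/mol and -0.9 kcal/mol lie eight of ten: this step lies inside that span. For a next step of this class computed alike: add the class's median to the barrier at B3LYP/def2-SVP and allow for 0.6 kcal/mol: so near the sum came to the barrier at B3LYP-D3(BJ)/def2-SVP in eight of ten or more of these steps. Held against this step: the sum, 47.1 kcal/mol, lies 0.0 kcal/mol from the barrier at B3LYP-D3(BJ)/def2-SVP, 47.1 kcal/mol: inside the allowance.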